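The task is to trace the step `C[Si:8]Cl.C[SiH:7](C)c1ccccc1>>C[Si@@H:8](Cl)[Si:7](C)(C)c1ccccc1` from the drawn structures to its barrier. How far has each changing bond come at the transition state, and how high does that point lie?

As drawn, from left to right, this step is an insertion of a silylene into the Si-H bond of a hydrosilane. The silylene in this step bears a chlorine atom on its silicon. Partner A is `C[Si:8]Cl`, which bears Si8, and partner B is `C[SiH:7](C)c1ccccc1`, which bears H7 and Si7.

Si8 bears a methyl group and the chlorine atom. Si7 bears two methyl groups, a phenyl ring and H7. Two bonds form, Si8-Si7 and Si8-H7, and one breaks, Si7-H7. H7 passes from Si7 to Si8, and the two silicon atoms end up bonded to each other. Does the path stop at an intermediate on the way? The path runs in one stage.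

What are the distances at the saddle point? The saddle point shows 2.42 Å for Si8-Si7 and 1.66 Å for Si8-H7 and 1.77 Å for Si7-H7 at the transition state. Which of the two bonds to H7 is the longer there? Si7-H7 at the transition state, 1.77 Å, is longer than Si8-H7, 1.66 Å. The ends of the path give the scale. The bond that breaks starts from Si7-H7 at 1.55 Å at the reactant end of the path. The two new bonds finish with Si8-Si7 at 2.34 Å at the product end of the path and Si8-H7 at 1.49 Å.

The bond orders are of Wiberg's kind, in the IAO basis and the charges are IAO charges, at B3LYP-D3(BJ)/def2-SVP. How far has each bond come in those terms? The saddle point carries a bond order of 0.60 for Si8-Si7 at the transition state, a bond order of 0.61 for Si8-H7 and a bond order of 0.32 for Si7-H7. Measured against the whole change, Si8-Si7 stands at 60% of its change in bond order, Si8-H7 stands at 53% of its change in bond order and Si7-H7 stands at 51% of its change in bond order. For the two bonds at H7, Si8-H7 and Si7-H7 are about equally far along at the transition state. Where between reactant and product does that put the saddle point? On average the three forming and breaking bonds stand at 54% of their change in bond order at the transition state, and this is a central transition state.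

Which partner gives electrons? Partner B has given up 0.16 e of charge at the transition state, and partner A has taken up 0.16 e of charge at the transition state. H7, the atom in transit, carries -0.17 e on H7 at the reactant end of the path and then -0.09 e on H7 at the transition state.

Now the energies. Unless something else is named, an energy here is an electronic energy at ωB97M-V/def2-TZVP on geometries from B3LYP-D3(BJ)/def2-SVP in the gas phase and a barrier is counted from the separated molecules. Which pair of frontier orbitals lies closer? The gap from the HOMO of partner B to the LUMO of partner A at B3LYP-D3(BJ)/def2-SVP, 4.2 eV, is smaller than the gap from the HOMO of partner A to the LUMO of partner B at B3LYP-D3(BJ)/def2-SVP, 5.9 eV. What does it cost to bend each partner into shape? The electronic distortion energy of partner A at B3LYP-D3(BJ)/def2-SVP in the gas phase, 1.8 kcal/mol, is smaller than that of partner B, 23.7 kcal/mol. Once bent, the two partners meet with an electronic interaction energy of -26.2 kcal/mol between the two distorted partners at the transition state at B3LYP-D3(BJ)/def2-SVP in the gas phase.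

How high is the step? The calculation puts it at a 0.1 kcal/mol barrier above the separated molecules, in electronic energy at ωB97M-V/def2-TZVP//B3LYP-D3(BJ)/def2-SVP in the gas phase. The same saddle point stands at an 8.0 kcal/mol barrier above the complex of the two partners, in electronic energy at ωB97M-V/def2-TZVP//B3LYP-D3(BJ)/def2-SVP in the gas phase. Where does the step end? It ends in `C[Si@@H](Cl)[Si](C)(C)c1ccccc1`, with a -43.9 kcal/mol reaction energy between the separate, relaxed molecules of the two sides, in electronic energy at ωB97M-V/def2-TZVP//B3LYP-D3(BJ)/def2-SVP in the gas phase.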